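The bonds to make and break in `C[C:3](=[CH2:1])[O:4][CH2:9]/[CH:8]=[CH:5]/c1cccc(Cl)c1>>C[C:3]([CH2:1][C@@H:5](c1cccc(Cl)c1)[CH:8]=[CH2:9])=[O:4]` are C1-C5, which forms, and O4-C9, which breaks. Reading the drawing, C1 is the methylene end of a double bond to C3, C3 also carries a methyl group and O4, and O4 is tied through C9 and C8 to C5, which holds the chlorophenyl ring. C3-O4 rises to a double bond, and that makes the product a methyl ketone. C9-C8 rises to a double bond as well. C1-C3 drops to a single bond, and C8-C5 drops to a single bond. As drawn, from left to right, this step is a Claisen-type [3,3]-sigmatropic rearrangement of an allyl vinyl or allyl aryl ether, sulfide or amine.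

Anyone planning a route around this step has two things to ask. How high is the barrier, and what reaction energy comes with it? And how much do those figures change from one level of theory to another?

The saddle point and the minima on both sides were optimised at B3LYP-D3(BJ)/def2-SVP in gas phase, and at the saddle point the reacting atoms form a ring of six atoms in a boat shape. Every other level here is a single point on those structures. Energies are given in electronic energy at B3LYP-D3(BJ)/def2-SVP in the gas phase and a barrier is counted from the reactant at its lowest located minimum, unless something else is named. For this step the calculation gives a barrier of 29.5 kcal/mol at B3LYP-D3(BJ)/def2-SVP in the gas phase, in electronic energy, above the reactant at its lowest located minimum. The step ends with a reaction energy of -15.0 kcal/mol at B3LYP-D3(BJ)/def2-SVP in the gas phase, in electronic energy, between the reactant and the product, each at its lowest located minimum.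

What does the dispersion term do to that barrier? At B3LYP-D3(BJ)/def2-SVP, in electronic energy, the D3(BJ) dispersion term lowers the barrier, counted from the reactant at its lowest located minimum, by 5.3 kcal/mol. The single point with that term left off has a barrier of 34.8 kcal/mol at B3LYP/def2-SVP//B3LYP-D3(BJ)/def2-SVP in the gas phase, in electronic energy, above the reactant at its lowest located minimum. Its reaction energy stands as a reaction energy of -11.3 kcal/mol at B3LYP/def2-SVP//B3LYP-D3(BJ)/def2-SVP in the gas phase, in electronic energy, between the reactant and the product, each at its lowest located minimum.

Next comes a single point with another functional and the same basis set. This one has a barrier of 37.1 kcal/mol at ωB97X-D/def2-SVP//B3LYP-D3(BJ)/def2-SVP in the gas phase, in electronic energy, above the reactant at its lowest located minimum. For the whole step it has a reaction energy of -17.8 kcal/mol at ωB97X-D/def2-SVP//B3LYP-D3(BJ)/def2-SVP in the gas phase, in electronic energy, between the reactant and the product, each at its lowest located minimum. With B3LYP-D3(BJ)/def2-SVP as the reference, ωB97X-D/def2-SVP//B3LYP-D3(BJ)/def2-SVP gives a barrier, counted from the reactant at its lowest located minimum, that is 7.6 kcal/mol higher, in electronic energy in the gas phase.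

The last single point keeps that functional and changes the basis set. Here the calculation has a barrier of 34.0 kcal/mol at ωB97X-D/6-311+G(d,p)//B3LYP-D3(BJ)/def2-SVP in the gas phase, in electronic energy, above the reactant at its lowest located minimum. The step closes with a reaction energy of -19.4 kcal/mol at ωB97X-D/6-311+G(d,p)//B3LYP-D3(BJ)/def2-SVP in the gas phase, in electronic energy, between the reactant and the product, each at its lowest located minimum. With B3LYP-D3(BJ)/def2-SVP as the reference, ωB97X-D/6-311+G(d,p)//B3LYP-D3(BJ)/def2-SVP gives a barrier, counted from the reactant at its lowest located minimum, that is 4.5 kcal/mol higher, in electronic energy in the gas phase.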